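A first look at the structures would go straight to the silicon atom. The drawing to reason from is `C[C:2](=[O:5])[N:6](C)[SiH2:1]C(F)F>>C/[C:2]([O:5][SiH2:1]C(F)F)=[N:6]\C`. As drawn, from left to right, this step is a 1,3-shift of a silyl group from nitrogen to oxygen. In the reactant Si1 is bonded to N6, and in the product it is bonded to O5. C2 carries both of these atoms and a methyl group, while Si1 keeps its two hydrogens and its difluoromethyl group on both sides. Si1-O5 forms and Si1-N6 breaks, while N6-C2 rises to a double bond and C2-O5 drops to a single bond.

The forecaster pictured silicon in a five-coordinate arrangement at the transition state, bound to N6 and O5 at once. It reasoned that the difluoromethyl group would draw electron density from silicon and make it a better acceptor for the oxygen lone pair. The forecaster thought this should stabilise the five-coordinate arrangement. The forecaster argued that acute angles at silicon and at carbon would be the main cost of the shift. The forecaster concluded on a figure for the barrier from these considerations. The forecaster assumed that reactant and product would be of similar stability, so that the transition state should sit near the middle of the path. It expected Si1-N6 to be stretched and Si1-O5 to stand longer than a normal single bond at that point.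

What has to be known to test any of this? The shape of the path comes at the head of the list. In the calculation the path runs in one stage, and the saddle point carries a single imaginary frequency of 214i cm-1.

How far has silicon moved away from nitrogen there? That needs a reference, and the reactant supplies it with Si1-N6 measuring 1.79 Å at the reactant end of the path. The optimised saddle point has Si1-N6 measuring 1.98 Å at the transition state. The forecast of 2.05 Å for Si1-N6 was 0.07 Å too long, which counts as a hit.

The same question applies to oxygen. Its reference comes from the other end, with Si1-O5 measuring 1.72 Å at the product end of the path. The computed saddle point has Si1-O5 measuring 1.93 Å at the transition state. The forecast of 1.98 Å for Si1-O5 was 0.05 Å too long, which counts as a hit.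

Distances alone leave open how much bonding is present at that point. Bond orders can answer this, and charges are IAO charges and bond orders are Wiberg bond orders in the IAO basis, at B3LYP-D3(BJ)/def2-SVP. Around silicon the saddle point shows a bond order of 0.45 for Si1-O5 at the transition state and a bond order of 0.48 for Si1-N6. Around C2 it shows a bond order of 1.54 for N6-C2 and a bond order of 1.28 for C2-O5.

What do those orders amount to when measured against the two ends? Si1-O5 has made 58% of its change in bond order. Si1-N6 has made 46% of its change in bond order. On average the two forming and breaking bonds stand at 52% of their change in bond order. The blind forecast that the transition state would be central holds: the transition state is central.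

Where does the charge go on the two atoms that trade the silicon? N6 bears -0.43 e on N6 at the reactant end of the path, against -0.34 e on N6 at the transition state. O5 bears -0.49 e on O5 at the reactant end of the path, against -0.54 e on O5 at the transition state.

The geometry leaves the energy open, and any figure needs its convention stated. Unless something else is named, an energy here is a free energy (harmonic, 1 atm) at ωB97M-V/def2-TZVP on geometries from B3LYP-D3(BJ)/def2-SVP in the gas phase, and a barrier is counted from the minimum at the reactant end of the path. How do the two ends compare? The step as drawn comes with a 4.9 kcal/mol reaction energy in free energy (harmonic, 1 atm) between the minima at the two ends of the path at ωB97M-V/def2-TZVP//B3LYP-D3(BJ)/def2-SVP in the gas phase. At this level the product lies further above the reactant than the forecaster's guess of similar stability implied.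

How high is the climb between them? The calculation arrives at a 10.6 kcal/mol barrier in free energy (harmonic, 1 atm) above the minimum at the reactant end of the path at ωB97M-V/def2-TZVP//B3LYP-D3(BJ)/def2-SVP in the gas phase. The blind forecast of 22.0 kcal/mol for the barrier in free energy (harmonic, 1 atm) above the minimum at the reactant end of the path at ωB97M-V/def2-TZVP//B3LYP-D3(BJ)/def2-SVP in the gas phase was 11.4 kcal/mol too high.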